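`[CH2:5]=[O+:8][O-:1].CC(C)(C)[CH:7]=[CH2:2]>>CC(C)(C)[CH:7]1[CH2:5][O:8][O:1][CH2:2]1`

`[CH2:5]=[O+:8][O-:1].Fc1cccc([CH:7]=[CH2:2])c1>>Fc1cccc([CH:7]2[CH2:5][O:8][O:1][CH2:2]2)c1`

Taken from left to right as drawn, each of the two reactions is a 1,3-dipolar cycloaddition of a carbonyl oxide to an alkene.

One group separates the two reactions: the tert-butyl member has a tert-butyl group on C7, and the 3-fluorophenyl member has a 3-fluorophenyl group on C7. The left-hand side of each reaction holds two separate molecules. The carbonyl oxide `[CH2:5]=[O+:8][O-:1]` stands in both members, with C5 double-bonded to O8, O8 bonded to O1, a positive formal charge on O8 and a negative one on O1. The alkene is `CC(C)(C)[CH:7]=[CH2:2]` in the tert-butyl member and `Fc1cccc([CH:7]=[CH2:2])c1` in the 3-fluorophenyl member, with C7 double-bonded to C2. The right-hand side holds one molecule in each member: `CC(C)(C)[CH:7]1[CH2:5][O:8][O:1][CH2:2]1` and `Fc1cccc([CH:7]2[CH2:5][O:8][O:1][CH2:2]2)c1`. Each is a five-membered ring without formal charges. In it, C7 is bonded to C5, C5 to O8, O8 to O1, O1 to C2 and C2 back to C7. Two bonds form in both members, C5-C7 and O1-C2. C5-O8 drops to a single bond, and C7-C2 drops to a single bond. No bond breaks as drawn. The changed group stands directly on C7, an atom whose bonds change, on the left-hand side as on the right-hand side.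

Reaction energies are ranked with their signs, the more negative being the lower, and not ranked at 1.0 kcal/mol or less apart; reactants and products keep the structures optimised at B3LYP-D3(BJ)/def2-SVP, where their harmonic frequencies are computed as well; both reaction energies are defined alike: the difference between the separate, relaxed molecules of the two sides, with the left-hand side subtracted; the level B3LYP-D3(BJ)/def2-SVP and the gas phase are common to the four reaction energies; free energy is meant at 298.15 K, with each molecule as an ideal gas at 1 atm; where two molecules become one, the free motion of two is traded for vibration in one, and the entropy so lost puts the reaction energy in free energy above the electronic one. The tert-butyl member's reaction energy in electronic energy amounts to -66.7 kcal/mol, the 3-fluorophenyl member's to -64.6 kcal/mol; the difference comes to 2.1 kcal/mol, and the lower value belongs to the tert-butyl member. The reaction energies in free energy are -48.4 kcal/mol (the tert-butyl member) and -46.4 kcal/mol (the 3-fluorophenyl member); the tert-butyl member's reaction energy is the lower of the two, by 2.0 kcal/mol. The difference, the 3-fluorophenyl member's reaction energy less the tert-butyl member's, is what a formal exchange would cost or give: the 3-fluorophenyl member's reaction forwards together with the tert-butyl member's backwards. From electronic energy to free energy, +18.3 kcal/mol is the shift of the tert-butyl member's reaction energy and +18.2 kcal/mol that of the 3-fluorophenyl member's; with its sign, the difference is +2.1 kcal/mol before and +2.0 kcal/mol after the change, 0.1 kcal/mol apart. For 196 counted pairs from 175 reactions of the class, the median sizes are 17.9 kcal/mol for the shift of a reaction energy and 0.4 kcal/mol for the change of a difference; in eight pairs out of ten the change stays at 0.8 kcal/mol or less; ranking is possible in electronic energy for 136 pairs: in free energy the ranking comes out the same in 121, opposite in none, too close to call in 15; this pair was itself counted for the class. Given a further pair from this class, take the difference in free energy to be its value in electronic energy: within 0.8 kcal/mol of that value eight times out of ten; the lower member stays the lower in 121 of 136 pairs that can be ranked; for a single reaction energy the median shift is 17.9 kcal/mol: at least twice a difference's 0.4 kcal/mol; what is measured is the change of the kind of energy, not the error of the harmonic treatment. Held against that rule, this pair's difference changes by 0.1 kcal/mol, within the rule's 0.8 kcal/mol; and the tert-butyl member keeps the lower reaction energy from electronic energy to free energy.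

How often such an estimate holds was counted on some computed cases of the class; for further cases it may hold less often.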